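`COC(=O)C[C:7](C)([CH3:1])[N+:5](C)(C)[O-:4]`

Three bonds need your attention: H1-O4 has to be made, H1-C1 and C7-N5 have to be broken, and you can find all three atom pairs in this reaction: `COC(=O)C[C:7](C)([CH3:1])[N+:5](C)(C)[O-:4]>>COC(=O)C[C:7](C)=[CH2:1].C[N:5](C)[OH:4]`. The step drawn here, read from left to right, is a Cope elimination.

What do you have on the left? One molecule, a methyl ester with a methylene group between its carbonyl carbon and C7. C7 carries four groups: that methylene group, a methyl group, the methyl carbon C1, and N5. What sits on N5? Besides C7, it holds two methyl groups and O4, and it bears a positive formal charge. O4 is bound to N5 alone and bears the negative formal charge. H1 is one of the three hydrogens on C1, and C1 and N5 are both attached to C7.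

And on the right? Two neutral molecules. In the ester, C1-C7 rises to a double bond, which makes C1 a methylene end. The other molecule is a hydroxylamine: N5 bears two methyl groups and O4, and O4 bears the former H1.

The two barriers told here count from the reactant at its lowest located minimum; in this class one molecule passes through the saddle point; all at B3LYP-D3(BJ)/def2-SVP in the gas phase, the geometries and harmonic frequencies too. To the electronic barrier is added the change in zero-point energy, the energy that a molecule's vibrations keep even at absolute zero. This step's barrier goes from 18.7 kcal/mol in electronic energy to 14.7 kcal/mol with zero-point energy: by -4.0 kcal/mol. The corrections of 86 counted steps of the class have a median of -4.3 kcal/mol; four fifths lie from -4.8 kcal/mol to -3.6 kcal/mol; the step told here lies inside that range. To estimate a further step of this class, take 4.3 kcal/mol off its electronic barrier and expect to be within 0.7 kcal/mol, as for at least four in five counted steps. Here: 14.4 kcal/mol with the median correction, 14.7 kcal/mol by the calculation: 0.3 kcal/mol apart, inside the margin. With the geometries unchanged, a better level, ωB97M-V/def2-TZVP, gives this step an electronic barrier of 28.2 kcal/mol.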